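`N#CC[C:3]1=[C:2](C(F)(F)F)[CH2:1][C:7](=[O:6])[CH2:9]1`

Start with the drawing. The ketone is a five-membered ring that carries one ring double bond. The trifluoromethyl group stands on C2 and the cyanomethyl group on C3, the two ends of that double bond. Neither group touches the carbonyl carbon C7, which bears O6 and is flanked by the ring methylenes C1 and C9. The reaction as drawn is `N#CC[C:3]1=[C:2](C(F)(F)F)[CH2:1][C:7](=[O:6])[CH2:9]1>>N#CC[C:3]([C:2](C(F)(F)F)=[CH2:1])=[CH2:9].[C-:7]#[O+:6]`.

The step drawn here, read from left to right, is a cheletropic loss of carbon monoxide from a cyclic ketone to a diene.

C1-C7 breaks and C9-C7 breaks. C7 leaves with O6, and C7-O6 rises to the triple bond of carbon monoxide. C1-C2 and C3-C9 each rise to a double bond, while C2-C3 drops to a single bond. On the product side, the two groups sit on the inner carbons of the diene.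

What should all this cost? The forecaster reasoned that C1-C7 and C9-C7 would both have to stretch substantially before the diene offered any stabilization. It thought that the trifluoromethyl group should add slightly to the cost of the transition state. The forecaster argued that the cyanomethyl group would behave as a nearly neutral alkyl-type substituent. The forecaster expected a net cost in electronic energy since two carbon-carbon single bonds would be traded for only the triple bond of carbon monoxide and one extra conjugated double bond. The forecaster thought that the two groups on neighbouring diene carbons would twist the diene and weaken its conjugation.

Now to the calculation. What follows is electronic energy at ωB97M-V/def2-TZVP on geometries from B3LYP-D3(BJ)/def2-SVP in the gas phase wherever nothing else is named, with each barrier counted from the reactant at its lowest located minimum. The calculation finds a barrier in electronic energy above the reactant at its lowest located minimum at ωB97M-V/def2-TZVP//B3LYP-D3(BJ)/def2-SVP in the gas phase that comes to 55.4 kcal/mol for this step. The blind forecast of 54.0 kcal/mol for the barrier in electronic energy above the reactant at its lowest located minimum at ωB97M-V/def2-TZVP//B3LYP-D3(BJ)/def2-SVP in the gas phase came out 1.4 kcal/mol too low, which counts as a hit.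

The same saddle point can be quoted in other kinds of energy. With zero-point energy in the count, the step has a barrier in electronic energy with zero-point energy above the reactant at its lowest located minimum at ωB97M-V/def2-TZVP//B3LYP-D3(BJ)/def2-SVP in the gas phase that comes to 53.1 kcal/mol. As an enthalpy, the step carries a barrier in enthalpy above the reactant at its lowest located minimum at ωB97M-V/def2-TZVP//B3LYP-D3(BJ)/def2-SVP in the gas phase that comes to 53.4 kcal/mol.

The free energy of activation is the difference in free energy between the transition state and the starting material, the quantity that governs the rate.

The plain harmonic treatment gives a barrier in free energy (harmonic, 1 atm) above the reactant at its lowest located minimum at ωB97M-V/def2-TZVP//B3LYP-D3(BJ)/def2-SVP in the gas phase that comes to 53.4 kcal/mol. With the low modes treated apart, the step has a barrier in free energy (low modes after Grimme, 1 atm) above the reactant at its lowest located minimum at ωB97M-V/def2-TZVP//B3LYP-D3(BJ)/def2-SVP in the gas phase that comes to 53.1 kcal/mol. The other standard state carries a barrier in free energy (harmonic, 1 M) above the reactant at its lowest located minimum at ωB97M-V/def2-TZVP//B3LYP-D3(BJ)/def2-SVP in the gas phase that comes to 53.4 kcal/mol. Its low-mode partner is a barrier in free energy (low modes after Grimme, 1 M) above the reactant at its lowest located minimum at ωB97M-V/def2-TZVP//B3LYP-D3(BJ)/def2-SVP in the gas phase that comes to 53.1 kcal/mol.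

The count can also start somewhere else. From the end of the path itself, the step has a barrier in electronic energy above the minimum at the reactant end of the path at ωB97M-V/def2-TZVP//B3LYP-D3(BJ)/def2-SVP in the gas phase that comes to 55.3 kcal/mol.

That leaves where the step leads. The path closes with a reaction energy of 23.7 kcal/mol in electronic energy between the minima at the two ends of the path at ωB97M-V/def2-TZVP//B3LYP-D3(BJ)/def2-SVP in the gas phase. The step also has a reaction energy of 28.8 kcal/mol in electronic energy between the minima at the two ends of the path at B3LYP-D3(BJ)/def2-SVP in the gas phase. The ketone ends with a reaction energy of 25.4 kcal/mol in electronic energy between the separate, relaxed molecules of the two sides at ωB97M-V/def2-TZVP//B3LYP-D3(BJ)/def2-SVP in the gas phase. The blind forecast of 23.0 kcal/mol for the reaction energy in electronic energy between the separate, relaxed molecules of the two sides at ωB97M-V/def2-TZVP//B3LYP-D3(BJ)/def2-SVP in the gas phase came out 2.4 kcal/mol too low.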